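`COC(=O)C[N+:7](=[CH2:4])[O-:3].N#CC[N:1]=[CH2:2]`

The ring in which the bonds change holds five atoms, N7, C4, N1, C2 and O3, and the step that closes it is drawn as `COC(=O)C[N+:7](=[CH2:4])[O-:3].N#CC[N:1]=[CH2:2]>>COC(=O)C[N:7]1[CH2:4][N:1](CC#N)[CH2:2][O:3]1`. The step drawn here, read from left to right, is a 1,3-dipolar cycloaddition of a nitrone to an imine. The nitrone `[CH2:4]=[N+:7]([O-:3])CC(=O)OC` brings O3, N7 and C4 to this ring, and the imine `[CH2:2]=[N:1]CC#N` brings N1 and C2. Two bonds form, C4-N1 and O3-C2. C4-N7 drops to a single bond, and so does N1-C2. The saddle point considered here is the exo one. How high does it stand above the two separated molecules, and what becomes of that height when the kind of energy, the level or the medium is changed?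

What follows is electronic energy at ωB97M-V/def2-TZVP on geometries from B3LYP-D3(BJ)/def2-SVP in the gas phase, with each barrier counted from the separated molecules, wherever nothing else is named. The calculation finds a barrier of 8.7 kcal/mol at ωB97M-V/def2-TZVP//B3LYP-D3(BJ)/def2-SVP in the gas phase, in electronic energy, above the separated molecules for this saddle point. The vibrations enter through the zero point, which brings a barrier of 10.6 kcal/mol at ωB97M-V/def2-TZVP//B3LYP-D3(BJ)/def2-SVP in the gas phase, in electronic energy with zero-point energy, above the separated molecules. Enthalpy comes next, with a barrier of 9.9 kcal/mol at ωB97M-V/def2-TZVP//B3LYP-D3(BJ)/def2-SVP in the gas phase, in enthalpy, above the separated molecules. For free energy, the same saddle point has a barrier of 23.1 kcal/mol at ωB97M-V/def2-TZVP//B3LYP-D3(BJ)/def2-SVP in the gas phase, in free energy (harmonic, 1 atm), above the separated molecules. In the treatment of low modes after Grimme, the entropy of each vibration lies between that of a harmonic oscillator and that of a free rotor, closer to the rotor the softer the vibration, while zero-point energy and enthalpy stay harmonic. That treatment yields a barrier of 24.0 kcal/mol at ωB97M-V/def2-TZVP//B3LYP-D3(BJ)/def2-SVP in the gas phase, in free energy (low modes after Grimme, 1 atm), above the separated molecules. The standard state is the remaining choice among the kinds of energy. With harmonic modes, it brings a barrier of 21.2 kcal/mol at ωB97M-V/def2-TZVP//B3LYP-D3(BJ)/def2-SVP in the gas phase, in free energy (harmonic, 1 M), above the separated molecules. With the low modes treated after Grimme, it brings a barrier of 22.1 kcal/mol at ωB97M-V/def2-TZVP//B3LYP-D3(BJ)/def2-SVP in the gas phase, in free energy (low modes after Grimme, 1 M), above the separated molecules.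

The geometries stay as they are for the next question. The barrier in electronic energy above the separated molecules in the gas phase, always with the saddle point and the minima on both sides as optimised at B3LYP-D3(BJ)/def2-SVP, comes to 5.0 kcal/mol at B3LYP-D3(BJ)/def2-SVP, 4.6 kcal/mol at M06-2X/6-31G(d), 6.8 kcal/mol at PBE0-D3(BJ)/def2-TZVP, 10.8 kcal/mol at ωB97X-D/def2-TZVP and 8.7 kcal/mol at ωB97M-V/def2-TZVP. Each of three levels can then be set against the level of the geometry. For the first of them, going from B3LYP-D3(BJ)/def2-SVP to M06-2X/6-31G(d)//B3LYP-D3(BJ)/def2-SVP, in electronic energy in the gas phase, moves the barrier, counted from the separated molecules, by 0.4 kcal/mol: the two values count as about the same. For the second, going from B3LYP-D3(BJ)/def2-SVP to PBE0-D3(BJ)/def2-TZVP//B3LYP-D3(BJ)/def2-SVP, in electronic energy in the gas phase, raises the barrier, counted from the separated molecules, by 1.8 kcal/mol. For the third, going from B3LYP-D3(BJ)/def2-SVP to ωB97X-D/def2-TZVP//B3LYP-D3(BJ)/def2-SVP, in electronic energy in the gas phase, raises the barrier, counted from the separated molecules, by 5.8 kcal/mol.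

What remains is the medium around the reacting molecules. The barrier, counted from the separated molecules, rises by 4.3 kcal/mol on the way from the gas phase into a conductor-like polarizable continuum model of acetonitrile, at B3LYP-D3(BJ)/def2-SVP, in electronic energy, and the barrier, counted from the separated molecules, rises by 3.0 kcal/mol on the way from the gas phase into the SMD (solvation model based on density) continuum model of acetonitrile, at B3LYP-D3(BJ)/def2-SVP, in electronic energy. In the other medium, the barrier, counted from the separated molecules, rises by 2.1 kcal/mol on the way from the gas phase into a conductor-like polarizable continuum model of toluene, at B3LYP-D3(BJ)/def2-SVP, in electronic energy, and the barrier, counted from the separated molecules, rises by 1.5 kcal/mol on the way from the gas phase into the SMD (solvation model based on density) continuum model of toluene, at B3LYP-D3(BJ)/def2-SVP, in electronic energy.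

The path ends at `COC(=O)C[N:7]1[CH2:4][N:1](CC#N)[CH2:2][O:3]1`, in which N7, C4, N1, C2 and O3 form one ring. The step shows a reaction energy of -17.9 kcal/mol at B3LYP-D3(BJ)/def2-SVP in the gas phase, in electronic energy, between the minima at the two ends of the path. The step has a reaction energy of -23.7 kcal/mol at ωB97M-V/def2-TZVP//B3LYP-D3(BJ)/def2-SVP in the gas phase, in electronic energy, between the minima at the two ends of the path.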